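Begin with the groups around the reacting atoms. In `O=[N+]([O-])c1ccc([C:8]#[N+:2][O-:4])cc1` the carbon C8 carries a benzene ring with a nitro group at the opposite position. C8 is drawn with a triple bond to N2, N2 bears a formal positive charge, and O4 at the end bears a formal negative charge. In `C[C:1]1=[CH:9]C1` the double bond C1-C9 lies inside a three-membered carbon ring. C1 holds a methyl group, C9 holds a hydrogen, and both are joined to the ring's methylene carbon.

Which bonds have to change to reach `C[C@@:1]12C[C@@H:9]1[O:4][N:2]=[C:8]2c1ccc([N+](=O)[O-])cc1`? Two bonds form: C8-C1 is a new bond, and O4-C9 is a new bond. C8-N2 drops to a double bond. C1-C9 drops to a single bond. In the product the methyl-bearing C1 is the neighbour of the aryl-bearing C8, and C9 is bonded to oxygen. The three-membered ring is still there in the product, now sharing the C1-C9 edge with the new heterocycle.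

What shape does the saddle point take? The reacting atoms C8, N2, O4, C9 and C1 form a ring of five atoms there. This saddle point and the minima on both sides were optimised at B3LYP-D3(BJ)/def2-SVP in the gas phase; each other level is a single point on those geometries.

How high is the barrier, and how does the number differ between levels? A convention is needed before any energy appears: energies are given in electronic energy at B3LYP-D3(BJ)/def2-SVP in the gas phase, unless something else is named, and a barrier is counted from the separated molecules.

What does changing to the second hybrid in the same basis set do? For this saddle point, set against B3LYP-D3(BJ)/def2-SVP, PBE0-D3(BJ)/def2-SVP//B3LYP-D3(BJ)/def2-SVP moves the barrier, counted from the separated molecules, by 0.5 kcal/mol, which counts as about the same, both in electronic energy in the gas phase.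

And the range-separated level in that same basis set? Here, set against B3LYP-D3(BJ)/def2-SVP, ωB97X-D/def2-SVP//B3LYP-D3(BJ)/def2-SVP raises the barrier, counted from the separated molecules, by 3.3 kcal/mol, both in electronic energy in the gas phase.

What of the level with the triple-zeta basis set? In this case, set against B3LYP-D3(BJ)/def2-SVP, ωB97M-V/def2-TZVP//B3LYP-D3(BJ)/def2-SVP raises the barrier, counted from the separated molecules, by 3.7 kcal/mol, both in electronic energy in the gas phase.

Now the barriers themselves, in that order of levels. The geometry's own level yields an 8.7 kcal/mol barrier in electronic energy above the separated molecules at B3LYP-D3(BJ)/def2-SVP in the gas phase. The single points on these geometries then bring a 9.2 kcal/mol barrier in electronic energy above the separated molecules at PBE0-D3(BJ)/def2-SVP//B3LYP-D3(BJ)/def2-SVP in the gas phase. Next comes an 11.9 kcal/mol barrier in electronic energy above the separated molecules at ωB97X-D/def2-SVP//B3LYP-D3(BJ)/def2-SVP in the gas phase. The remaining entry is a 12.4 kcal/mol barrier in electronic energy above the separated molecules at ωB97M-V/def2-TZVP//B3LYP-D3(BJ)/def2-SVP in the gas phase.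

What separates the two sides of the step in energy? The calculation finds a reaction energy of -66.5 kcal/mol in electronic energy between the separate, relaxed molecules of the two sides at B3LYP-D3(BJ)/def2-SVP in the gas phase. The second hybrid has a reaction energy of -73.4 kcal/mol in electronic energy between the separate, relaxed molecules of the two sides at PBE0-D3(BJ)/def2-SVP//B3LYP-D3(BJ)/def2-SVP in the gas phase. After it stands a reaction energy of -73.8 kcal/mol in electronic energy between the separate, relaxed molecules of the two sides at ωB97X-D/def2-SVP//B3LYP-D3(BJ)/def2-SVP in the gas phase. The list closes with a reaction energy of -73.7 kcal/mol in electronic energy between the separate, relaxed molecules of the two sides at ωB97M-V/def2-TZVP//B3LYP-D3(BJ)/def2-SVP in the gas phase.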